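Which groups sit at the reacting atoms of `Fc1ccccc1[C@@H:6]1[CH:1]=[C:3](C(F)(F)F)[O:2]1>>Fc1ccccc1/[CH:6]=[CH:1]/[C:3](C(F)(F)F)=[O:2]`? On the left, C6 carries one hydrogen and a phenyl ring, and that phenyl ring has a fluorine on the carbon next to its point of attachment. C1 carries one hydrogen. C3 carries the trifluoromethyl group. O2 carries no substituent.

The step drawn here, read from left to right, is a four-electron ring opening of a 2H-oxete.

What are the two molecules? The reactant, `Fc1ccccc1[C@@H:6]1[CH:1]=[C:3](C(F)(F)F)[O:2]1`, is a cyclic ether with four ring atoms: three carbons and one oxygen. Its ring double bond joins C1 and C3, and C6 is its one stereocentre, drawn as a single configuration. The product, `[O:2]=[C:3](/[CH:1]=[CH:6]/c1ccccc1F)C(F)(F)F`, is an open-chain ketone and an isomer of the reactant. In it C3 is the carbonyl carbon and O2 the carbonyl oxygen, while C1 and C6 are the two alkene carbons. That alkene is drawn trans, with the fluorophenyl group and C3 on opposite sides of it.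

Which bonds change between the labelled atoms? O2-C6 breaks, and this opens the ring. O2-C3 rises to a double bond. C1-C6 rises to a double bond. C3-C1 drops to a single bond. No new connection appears between atoms that were unbonded in the reactant.

Barriers are heights above the reactant at its lowest located minimum; the level is B3LYP-D3(BJ)/def2-SVP throughout, and the kind of energy is electronic; every structure stays as optimised in the gas phase; a solvent model changes the energy alone.

This step's barrier stands at 12.7 kcal/mol in a conductor-like polarizable continuum model of acetonitrile and at 12.9 kcal/mol in the SMD (solvation model based on density) continuum model of acetonitrile: the change of model shifts the barrier by +0.2 kcal/mol.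

Among the steps counted for the class, 318 in all, the median of the shifts is +0.3 kcal/mol, and +0.1 kcal/mol to +0.5 kcal/mol is the span of eight in ten; this step is one of the counted; it lies within that span.

As for a further step of this class, the estimate of the barrier in the SMD model of acetonitrile is the value in the conductor-like model of acetonitrile plus 0.3 kcal/mol; the margin that goes with the estimate is 0.2 kcal/mol (so far does the span reach from its median); the margin is on the shift alone, not on how true either model is; the margin of this class is larger than half of its median shift (0.2 kcal/mol against 0.3 kcal/mol): in eight of ten counted steps the barrier shifts the same way, by +0.1 kcal/mol at one end and +0.5 kcal/mol at the other.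

Carried out on this step, the rule gives 12.7 kcal/mol plus 0.3 kcal/mol, that is 13.0 kcal/mol; in the SMD model of acetonitrile the calculation finds 12.9 kcal/mol, and that leaves 0.1 kcal/mol, inside the margin; the barrier in the conductor-like model of acetonitrile, left as it is, lies 0.2 kcal/mol from the value computed in the SMD model of acetonitrile.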